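Start with what the drawing alone can vouch for: `C[N+:3](C)([O-:8])[C:6]1(C2CC2)CC[CH2:1]1`. It shows a four-membered carbon ring with a cyclopropyl group and a nitrogen on the same ring atom. That atom is C6. The nitrogen, N3, bears two methyl groups and the oxygen O8, with a formal plus charge on N3 and a formal minus charge on O8. The ring neighbour of C6 that matters here is C1, which carries H1. What must happen to these atoms? The reaction as drawn settles that: `C[N+:3](C)([O-:8])[C:6]1(C2CC2)CC[CH2:1]1>>C[N:3](C)[OH:8].C1CC1[C:6]1=[CH:1]CC1`. H1-O8 forms, H1-C1 breaks, C6-N3 breaks, and C1-C6 rises to a double bond. One product carries N3, O8 and H1; the other keeps the ring.

All four members share these changes. What differs between them? The group on C6, the carbon that gives up N3: cyclopropyl in the molecule above, methyl in `C[C:6]1([N+:3](C)(C)[O-:8])CC[CH2:1]1`, isopropyl in `CC(C)[C:6]1([N+:3](C)(C)[O-:8])CC[CH2:1]1` and 1,3-dioxolan-2-yl in `C[N+:3](C)([O-:8])[C:6]1(C2OCCO2)CC[CH2:1]1`. That group sits directly on a reacting atom. Three of the groups are joined to C6 through a carbon whose other neighbours are carbon and hydrogen alone. The 1,3-dioxolan-2-yl group is joined through a carbon that bears two oxygens.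

What would one guess from these drawings? The forecaster reasoned that the bent bonds of the cyclopropyl group would conjugate with the forming double bond, and it expected the lowest barrier there. The forecaster thought that the isopropyl group would raise the energy of the reactant, and it expected a barrier a little under that of the methyl member. To the forecaster, methyl was the plain reference. The forecaster argued that the 1,3-dioxolan-2-yl group would withdraw electron density from C6 and that its oxygen lone pairs would repel O8, and it judged that this member would have the highest barrier.

What can be checked, then? A comparison of energies needs its convention stated. Unless something else is named, barriers are counted from the reactant at its lowest located minimum and given in electronic energy, in the gas phase, at ωB97M-V/def2-TZVP//B3LYP-D3(BJ)/def2-SVP. Now the four barriers, which any ordering has to face. The blind forecast that the barriers would rise in the order the cyclopropyl member, the isopropyl member, the methyl member and the 1,3-dioxolan-2-yl member does not hold: in rising order of the barrier in electronic energy above the reactant at its lowest located minimum at ωB97M-V/def2-TZVP//B3LYP-D3(BJ)/def2-SVP in the gas phase: the isopropyl member, 27.9 kcal/mol; the 1,3-dioxolan-2-yl member, 30.9 kcal/mol; the cyclopropyl member, 32.1 kcal/mol; the methyl member, 33.6 kcal/mol. How wide is the field? The four barriers span a range of 5.7 kcal/mol between the lowest and the highest value of the barrier in electronic energy above the reactant at its lowest located minimum at ωB97M-V/def2-TZVP//B3LYP-D3(BJ)/def2-SVP in the gas phase in the series.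

A sceptic takes the other quantities one at a time. How do the two sides of each reaction compare in energy? The calculation gives a reaction energy for the isopropyl member of 5.8 kcal/mol in electronic energy between the separate, relaxed molecules of the two sides at ωB97M-V/def2-TZVP//B3LYP-D3(BJ)/def2-SVP in the gas phase. Next comes a reaction energy for the methyl member of 11.9 kcal/mol in electronic energy between the separate, relaxed molecules of the two sides at ωB97M-V/def2-TZVP//B3LYP-D3(BJ)/def2-SVP in the gas phase. Then there is a reaction energy for the cyclopropyl member of 12.4 kcal/mol in electronic energy between the separate, relaxed molecules of the two sides at ωB97M-V/def2-TZVP//B3LYP-D3(BJ)/def2-SVP in the gas phase. Beside these stands a reaction energy for the 1,3-dioxolan-2-yl member of 13.1 kcal/mol in electronic energy between the separate, relaxed molecules of the two sides at ωB97M-V/def2-TZVP//B3LYP-D3(BJ)/def2-SVP in the gas phase.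

What of the geometry at the saddle points? The optimised structures have lengths of 1.26 Å for H1-O8 and 1.34 Å for H1-C1 and 2.16 Å for C6-N3 at the transition state of the 1,3-dioxolan-2-yl member, and lengths of 1.29 Å for H1-O8 and 1.31 Å for H1-C1 and 2.21 Å for C6-N3 at the transition state of the methyl member. The other two have lengths of 1.29 Å for H1-O8 and 1.31 Å for H1-C1 and 2.22 Å for C6-N3 at the transition state of the cyclopropyl member, and lengths of 1.31 Å for H1-O8 and 1.29 Å for H1-C1 and 2.25 Å for C6-N3 at the transition state of the isopropyl member. Does the barrier go along with the C6-N3 distance at the transition state?

Among the four members, in two of the four pairs that differ in both, the lower barrier in electronic energy above the reactant at its lowest located minimum at ωB97M-V/def2-TZVP//B3LYP-D3(BJ)/def2-SVP in the gas phase goes with the shorter C6-N3 distance at the transition state, in the other two with the longer: the two do not go one way together; in two further pairs the barrier differs though that distance does not.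

How far has each bond come at the transition state? Bond orders are Wiberg bond orders in the IAO basis, at B3LYP-D3(BJ)/def2-SVP. The transition state is central in all four members. Take the two bonds to H1 in turn: H1-O8 has covered 50% of the way to its product bond order at the transition state of the 1,3-dioxolan-2-yl member, and H1-C1 has covered 52% of the way to its product bond order. At the transition state of the 1,3-dioxolan-2-yl member, H1-C1 and H1-O8 are about equally far along. For the bond to N3, C6-N3 has covered 62% of the way to its product bond order at the transition state of the methyl member, and C6-N3 has covered 62% of the way to its product bond order at the transition state of the cyclopropyl member. One member remains to be examined: H1-C1 has covered 45% of the way to its product bond order at the transition state of the isopropyl member, and C6-N3 has covered 61% of the way to its product bond order. C6-N3 is further along than H1-C1 at the transition state of the isopropyl member.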